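Let's begin at the reactant end of the path, before any bond has started to change. You have two partners on the board, so keep the labels in view. Here is the reaction as drawn: `C[CH:2]=[N+:8]=[N-:7].COc1ccc([N:3]=[C:4]=[S:1])cc1>>COc1ccc(/[N:3]=[C:4]2/[N:7]=[N:8][C@H:2](C)[S:1]2)cc1`.

Take the left-hand partner, `C[CH:2]=[N+:8]=[N-:7]`. Its chain runs C2, N8, N7: C2 carries a methyl group and one hydrogen, N8 bears the formal positive charge and N7 the formal negative charge. Now the right-hand partner, `COc1ccc([N:3]=[C:4]=[S:1])cc1`. C4 stands in the middle of a chain N3, C4, S1, with a double bond to each neighbour, and N3 is attached to a benzene ring that has a methoxy group opposite it.

Now look across the arrow at `COc1ccc(/[N:3]=[C:4]2/[N:7]=[N:8][C@H:2](C)[S:1]2)cc1`. You find a five-membered ring. Walk round it and you meet C4, N7, N8, C2 and S1, and then you arrive back at C4. N3 stays outside the ring, joined to C4 by a double bond, and the methyl group stays on C2. So you can read the changes straight from the drawing. C2-S1 forms. N7-C4 forms. C2-N8 drops to a single bond. S1-C4 drops to a single bond.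

What class of step is this? As drawn, from left to right, this step is a 1,3-dipolar cycloaddition of a diazo compound to an isothiocyanate. This way round at the carbon-sulfur double bond is one of several ways in which these two partners could add: at either double bond of the isothiocyanate group, and either way round at each; calculation alone does not settle which way such partners take in an experiment.

Keep in mind that unless something else is named, an energy here is an electronic energy at B3LYP-D3(BJ)/def2-SVP in the gas phase and a barrier is counted from the complex of the two partners. Keep in mind too that by bond order is meant the Wiberg bond order in the IAO basis.

Put your finger on the pairs C2 and S1, N7 and C4. How far apart do they stand where the stretch of bond change opens? At 2% of the stretch of the path in which the bonds change, the electronic energy at B3LYP-D3(BJ)/def2-SVP in the gas phase is 14.3 kcal/mol above the complex of the two partners, with C2-S1 at 2.96 Å (bond order 0.04), N7-C4 at 2.56 Å (0.07).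

Now keep both pairs in sight. Where does the transition state lie? The transition state comes at 46% of the stretch of the path in which the bonds change. How high does it stand? The calculation finds a barrier that comes to 23.2 kcal/mol above the complex of the two partners, in electronic energy at B3LYP-D3(BJ)/def2-SVP in the gas phase. Beside it stands a barrier that comes to 22.9 kcal/mol above the complex of the two partners, in electronic energy at ωB97M-V/def2-TZVP//B3LYP-D3(BJ)/def2-SVP in the gas phase. How far have C2-S1 and N7-C4 come at that point? At the transition state the two forming bonds stand, on average, at 34% of their change in bond order; under 40% counts as early and over 60% as late, so it is early; the per cent of the stretch measures something else, the place on the way. The path runs in one stage.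

Follow the same pairs on to the close of the stretch. What do C2 and S1, N7 and C4 look like there? At 98% of the stretch of the path in which the bonds change, the electronic energy at B3LYP-D3(BJ)/def2-SVP in the gas phase is 3.6 kcal/mol below the complex of the two partners, with C2-S1 at 2.00 Å (bond order 0.88), N7-C4 at 1.48 Å (1.00). Note that the point at 98% of that stretch is not the path's end: its energy stands 7.3 kcal/mol above the minimum at the product end of the path. The calculation gives a -10.9 kcal/mol reaction energy between the minima at the two ends of the path, in electronic energy at B3LYP-D3(BJ)/def2-SVP in the gas phase. On the same geometries the more reliable ωB97M-V/def2-TZVP gives this step a reaction energy of -18.6 kcal/mol.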